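Take the molecule `COC1=CC(=O)[C@H]1C(F)F` and read it the way you would on the board, with the labels in place: `CO[C:8]1=[CH:2][C:9](=O)[C@H:4]1C(F)F`. You have a four-membered ring of carbons. Walk round it and you meet C8, C2, C9 and C4. C8 carries the methoxy group and is joined to C2 by the ring's double bond. C2 bears one hydrogen. C9 is the carbonyl carbon. C4 is the saturated ring carbon: it holds one hydrogen and the difluoromethyl group, and it is bonded to both C8 and C9.

What has to happen to reach a ketene? C9-C4 breaks and the ring opens. C9-C2 rises to a double bond and becomes part of the ketene. C8-C4 rises to a double bond, and C2-C8 drops to a single bond.

Where, then, is the fork? Both paths change exactly these bonds, and they differ in the geometry of the new alkene. The Z-alkene path runs `CO[C:8]1=[CH:2][C:9](=O)[C@H:4]1C(F)F>>CO/[C:8]([CH:2]=[C:9]=O)=[CH:4]\C(F)F`, and the E-alkene path runs `CO[C:8]1=[CH:2][C:9](=O)[C@H:4]1C(F)F>>CO/[C:8]([CH:2]=[C:9]=O)=[CH:4]/C(F)F`. In the Z-alkene, the difluoromethyl group stands on the same side of C8-C4 as the methoxy group. In the E-alkene, it stands on the same side as C2.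

What would you guess from the drawing alone? The forecaster reasoned that the two paths would differ solely in the sense of rotation at C4. It reasoned that the difluoromethyl group would swing outward on the way to the Z-alkene and inward on the way to the E-alkene. The forecaster judged that the group would behave mostly like a weakly donating alkyl group (a mistake, since difluoromethyl is electron-withdrawing), and that such a donor should prefer outward rotation. The forecaster thought that inward rotation would also bring the group close to C2 and its carbonyl. The forecaster expected that the Z-alkene path would have the lower barrier.

Unless something else is named, an energy here is an electronic energy at ωB97M-V/def2-TZVP on geometries from B3LYP-D3(BJ)/def2-SVP in the gas phase, and a barrier is counted from the reactant at its lowest located minimum. Turning to the two barriers, the blind forecast that the Z-alkene path would have the lower barrier does not hold: the barrier in electronic energy above the reactant at its lowest located minimum at ωB97M-V/def2-TZVP//B3LYP-D3(BJ)/def2-SVP in the gas phase on the Z-alkene path, 26.3 kcal/mol, and that on the E-alkene path, 25.5 kcal/mol, are about the same.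

How far apart are they? The barrier in electronic energy above the reactant at its lowest located minimum at ωB97M-V/def2-TZVP//B3LYP-D3(BJ)/def2-SVP in the gas phase of the E-alkene path and that of the Z-alkene path lie 0.8 kcal/mol apart, which counts as about the same. What does that leave you with for the two paths? The E-alkene path and the Z-alkene path lie too close to name a winner.

Now look inside the two transition states. One convention for what comes next: the bond orders are of Wiberg's kind, in the IAO basis, at B3LYP-D3(BJ)/def2-SVP. How long is the breaking bond at each saddle point? C9-C4 at the Z-alkene transition state, 2.15 Å, is shorter than that bond at the E-alkene transition state, 2.21 Å. And where does each saddle point sit along its path? The Z-alkene transition state is central, while the E-alkene transition state is late.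

What about the two products? Each path starts from the same ring and ends at its own open-chain ketene. The reaction energy in electronic energy between the separate, relaxed molecules of the two sides at ωB97M-V/def2-TZVP//B3LYP-D3(BJ)/def2-SVP in the gas phase on the Z-alkene path, 6.4 kcal/mol, is higher than that on the E-alkene path, 3.2 kcal/mol.

Last of all, you can set the barriers beside those from the method that supplied the geometries. The barrier in electronic energy above the reactant at its lowest located minimum at B3LYP-D3(BJ)/def2-SVP in the gas phase on the Z-alkene path, 23.9 kcal/mol, and that on the E-alkene path, 23.1 kcal/mol, are about the same.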